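`Cc1ccc[n:4]c1.C1CC1[CH2:8][Cl:1]`

What does "the barrier" of this step mean, when one saddle point can be quoted as several different numbers?

Let us read the molecules first, before any energy. N4 is the ring nitrogen of a pyridine. A methyl group stands on a ring carbon, and one ring atom lies between that carbon and N4. On the other partner, C8 is a methylene carbon that carries Cl1 and is bonded to a cyclopropyl ring. That ring has three carbons. The reaction as drawn is `Cc1ccc[n:4]c1.C1CC1[CH2:8][Cl:1]>>Cc1ccc[n+:4]([CH2:8]C2CC2)c1.[Cl-:1]`. N4-C8 forms and C8-Cl1 breaks, and the products are a pyridinium cation and a chloride anion.

As drawn, from left to right, this step is a Menshutkin-type alkylation of an azine at nitrogen by an alkyl halide.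

Before looking at any result, a forecaster reasoned from these structures alone. The forecaster reasoned that the methyl group would slightly raise the nucleophilicity of N4. The cyclopropyl ring next to C8 should leave backside attack open and might lower the barrier somewhat by stabilising the partly positive carbon. The forecaster judged chloride a moderate leaving group and expected a barrier typical of a pyridine attacking a primary alkyl chloride. The forecaster argued that the new nitrogen-carbon bond and the solvation of chloride should compensate for the lost carbon-chlorine bond and the cost of separating charges. It concluded that the separated products should lie below the reactants.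

To put a figure on the step, note that energies are given in electronic energy at ωB97M-V/def2-TZVP//B3LYP-D3(BJ)/ma-def2-SVP (with p functions on hydrogen) in a conductor-like polarizable continuum model of acetonitrile, unless something else is named, and a barrier is counted from the separated molecules; the geometries were optimised in that medium too. The saddle point has a 17.9 kcal/mol barrier in electronic energy above the separated molecules at ωB97M-V/def2-TZVP//B3LYP-D3(BJ)/ma-def2-SVP (with p functions on hydrogen) in a conductor-like polarizable continuum model of acetonitrile. The blind forecast of 22.0 kcal/mol for the barrier in electronic energy above the separated molecules at ωB97M-V/def2-TZVP//B3LYP-D3(BJ)/ma-def2-SVP (with p functions on hydrogen) in a conductor-like polarizable continuum model of acetonitrile was 4.1 kcal/mol too high.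

That is our starting number, so let us now change one thing at a time, beginning with the kind of energy. Zero-point energy comes in first, with a 17.9 kcal/mol barrier in electronic energy with zero-point energy above the separated molecules at ωB97M-V/def2-TZVP//B3LYP-D3(BJ)/ma-def2-SVP (with p functions on hydrogen) in a conductor-like polarizable continuum model of acetonitrile. Enthalpy gives an 18.3 kcal/mol barrier in enthalpy above the separated molecules at ωB97M-V/def2-TZVP//B3LYP-D3(BJ)/ma-def2-SVP (with p functions on hydrogen) in a conductor-like polarizable continuum model of acetonitrile.

The free energy of activation is the free-energy difference between the saddle point and the separated molecules, the quantity that enters a rate expression. The harmonic treatment gives a 28.4 kcal/mol barrier in free energy (harmonic, 1 atm) above the separated molecules at ωB97M-V/def2-TZVP//B3LYP-D3(BJ)/ma-def2-SVP (with p functions on hydrogen) in a conductor-like polarizable continuum model of acetonitrile. Handling the low modes after Grimme gives a 29.9 kcal/mol barrier in free energy (low modes after Grimme, 1 atm) above the separated molecules at ωB97M-V/def2-TZVP//B3LYP-D3(BJ)/ma-def2-SVP (with p functions on hydrogen) in a conductor-like polarizable continuum model of acetonitrile. The standard state is the next choice, and the harmonic route then reaches a 26.5 kcal/mol barrier in free energy (harmonic, 1 M) above the separated molecules at ωB97M-V/def2-TZVP//B3LYP-D3(BJ)/ma-def2-SVP (with p functions on hydrogen) in a conductor-like polarizable continuum model of acetonitrile. The Grimme route reaches a 28.0 kcal/mol barrier in free energy (low modes after Grimme, 1 M) above the separated molecules at ωB97M-V/def2-TZVP//B3LYP-D3(BJ)/ma-def2-SVP (with p functions on hydrogen) in a conductor-like polarizable continuum model of acetonitrile.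

Now hold the structures still and vary the method instead. Across the levels, the barrier in electronic energy above the separated molecules in a conductor-like polarizable continuum model of acetonitrile, always with the saddle point and the minima on both sides as optimised at B3LYP-D3(BJ)/ma-def2-SVP (with p functions on hydrogen), comes to 9.7 kcal/mol at B3LYP-D3(BJ)/ma-def2-SVP (with p functions on hydrogen), 12.6 kcal/mol at B3LYP-D3(BJ)/def2-TZVP, 19.0 kcal/mol at M06-2X/def2-TZVP and 17.9 kcal/mol at ωB97M-V/def2-TZVP.

One question remains: where does the step lead? The step leads to a reaction energy in electronic energy between the separate, relaxed molecules of the two sides at ωB97M-V/def2-TZVP//B3LYP-D3(BJ)/ma-def2-SVP (with p functions on hydrogen) in a conductor-like polarizable continuum model of acetonitrile that comes to -13.1 kcal/mol. The blind forecast of -6.0 kcal/mol for the reaction energy in electronic energy between the separate, relaxed molecules of the two sides at ωB97M-V/def2-TZVP//B3LYP-D3(BJ)/ma-def2-SVP (with p functions on hydrogen) in a conductor-like polarizable continuum model of acetonitrile was 7.1 kcal/mol too high. The path has a reaction energy in electronic energy between the minima at the two ends of the path at ωB97M-V/def2-TZVP//B3LYP-D3(BJ)/ma-def2-SVP (with p functions on hydrogen) in a conductor-like polarizable continuum model of acetonitrile that comes to -15.7 kcal/mol. The path also has a reaction energy in electronic energy between the minima at the two ends of the path at B3LYP-D3(BJ)/ma-def2-SVP (with p functions on hydrogen) in a conductor-like polarizable continuum model of acetonitrile that comes to -23.0 kcal/mol.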